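Notes on one cycloaddition step, for later. Start with what the forecaster could see and what it could not: it saw the structures, the bonds that change, the level, the medium and the question asked, and it saw no number of the calculation. Here is the reaction as drawn: `[cH:2]1[cH:10][n:11][n:4][cH:8][n:3]1.C1[CH:6]=[CH:1]1>>C1[C@H:6]2[C@H:10]3[CH:2]=[N:3][C@H:8]([N:4]=[N:11]3)[C@@H:1]12`. The step drawn here, read from left to right, is a Diels-Alder reaction of an azine with an alkene or allene. Partner A is `[cH:2]1[cH:10][n:11][n:4][cH:8][n:3]1`, which bears C2, N3, N4, C8, C10 and N11, and partner B is `[CH:1]1=[CH:6]C1`, which bears C1 and C6.

Reading the drawing: partner A is a six-membered ring with three nitrogens, and its atoms run C2, C10, N11, N4, C8, N3 and back to C2. Partner B is a three-membered ring with a double bond between C6 and C1. Two bonds form, C10-C6 and C8-C1. The product draws N11-N4 and C2-N3 as double bonds and C6-C1 as a single bond.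

The forecaster reasoned that three ring nitrogens should pull density from the ring carbons and make partner A a good acceptor. It judged that partner B should be an excellent donor with an easily distorted double bond. It expected bending C6 and C1 further to cost little. The forecaster concluded that this pairing should keep the barrier down.

It then argued that the two forming bonds should be unequal. It reasoned that C8 should be the most electron-deficient ring carbon given its place between N3 and N4. It expected C8-C1 to be the more advanced bond and the shorter one at the transition state. It expected C10-C6 to be the longer one with only one nitrogen next to C10. It assumed that C6 and C1 should be equivalent, so any asymmetry would come from partner A and should be moderate. Last, it reasoned that a strongly exothermic step should reach its transition state early and that both distances should still be long there.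

Now the calculation. The setting, unless another is named: electronic energy, ωB97M-V/def2-TZVP//B3LYP-D3(BJ)/def2-SVP, the gas phase, with a barrier measured from the separated molecules. For the whole step the calculation gives a reaction energy that comes to -42.7 kcal/mol in electronic energy between the separate, relaxed molecules of the two sides at ωB97M-V/def2-TZVP//B3LYP-D3(BJ)/def2-SVP in the gas phase. The climb to the saddle point comes next, and several methods can be laid side by side here. One set of structures, the saddle point and the minima on both sides as optimised at B3LYP-D3(BJ)/def2-SVP, gives a barrier in electronic energy above the separated molecules in the gas phase of 7.2 kcal/mol at B3LYP-D3(BJ)/def2-SVP, 14.7 kcal/mol at B3LYP/6-31G(d), 9.8 kcal/mol at B3LYP-D3(BJ)/def2-TZVP, 13.1 kcal/mol at ωB97X-D/def2-TZVP and 10.6 kcal/mol at ωB97M-V/def2-TZVP. The blind forecast of 16.0 kcal/mol for the barrier in electronic energy above the separated molecules at ωB97M-V/def2-TZVP//B3LYP-D3(BJ)/def2-SVP in the gas phase was 5.4 kcal/mol too high.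

What do the new bonds look like at the saddle point? The optimised structure has C10-C6 measuring 2.27 Å at the transition state. The forecast of 2.35 Å for C10-C6 was 0.08 Å too long, which counts as a hit. The second new bond appears as C8-C1 measuring 2.25 Å. The forecast of 2.18 Å for C8-C1 was 0.07 Å too short, which counts as a hit. For scale, the path ends with C10-C6 measuring 1.54 Å at the product end of the path and C8-C1 measuring 1.54 Å.

What does each partner pay to reach that geometry? Here the electronic distortion energy of partner A at B3LYP-D3(BJ)/def2-SVP in the gas phase, 14.3 kcal/mol, is larger than that of partner B, 7.7 kcal/mol. Against that cost stands an electronic interaction energy of -14.7 kcal/mol between the two distorted partners at the transition state at B3LYP-D3(BJ)/def2-SVP in the gas phase. On the orbital side, the gap from the HOMO of partner B to the LUMO of partner A at B3LYP-D3(BJ)/def2-SVP, 4.6 eV, is smaller than the gap from the HOMO of partner A to the LUMO of partner B at B3LYP-D3(BJ)/def2-SVP, 6.7 eV.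

By bond order is meant the Wiberg bond order in the IAO basis, by charge the IAO charge, at B3LYP-D3(BJ)/def2-SVP. Charge moves between the partners at the saddle point: partner A has taken up 0.07 e of charge at the transition state, and partner B has given up 0.07 e of charge at the transition state. How far have the bonds come? The two new contacts stand at C10-C6 with a bond order of 0.29 at the transition state and C8-C1 with a bond order of 0.29. In terms of progress, C10-C6 stands at 29% of its change in bond order, and C8-C1 stands at 30% of its change in bond order. Averaged over the pair, the two forming bonds have made 30% of their change in bond order on average. For the path as a whole, along the path the bonds change in one stage. On the position of the saddle point, the blind forecast that the transition state would be early holds: the transition state is early.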